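A: Read the drawings of `[H]/[N:8]=[C:1](/OC)[C:4](C)(O)[O:5]C>>CO[C:1]1([O:5]C)[NH:8][C:4]1(C)O`. C4-N8 forms, C1-O5 forms, C4-O5 breaks. Which other reactions change the same bonds?

B: Keep that question for later. What is bonded to what in the reactant?

A: In `[H]/[N:8]=[C:1](/OC)[C:4](C)(O)[O:5]C`, N8 is doubly bonded to C1, and C1 carries a methoxy group. C1 is joined to C4, which bears a methyl group, a hydroxyl group and the methoxy oxygen O5. In `CO[C:1]1([O:5]C)[NH:8][C:4]1(C)O`, O5 sits on C1, so the methoxy group has moved from one carbon to its neighbour. N8 is bonded to both carbons, so a three-membered ring of C1, N8 and C4 has closed.

B: And C1-N8?

A: Drawn double in the reactant and single in the product: C1-N8 drops to a single bond.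

B: Which atoms take part at the saddle point?

A: C1, C4, O5 and N8; the reacting atoms form a ring of four atoms at the transition state.

B: How high is the climb? Say how you count.

A: The convention: barriers are counted from the minimum at the reactant end of the path; unless something else is named they are given in electronic energy, in the gas phase, at ωB97M-V/def2-TZVP//B3LYP-D3(BJ)/def2-SVP. For this rearrangement the calculation finds a 67.0 kcal/mol barrier in electronic energy above the minimum at the reactant end of the path at ωB97M-V/def2-TZVP//B3LYP-D3(BJ)/def2-SVP in the gas phase.

B: Where does the path end?

A: The aziridine product comes with a reaction energy of 20.8 kcal/mol in electronic energy between the minima at the two ends of the path at ωB97M-V/def2-TZVP//B3LYP-D3(BJ)/def2-SVP in the gas phase.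

B: Now your opening question. What makes the class, and over what is it counted?

A: I take the two points in turn.

The members of the class share this much: C4-N8 and C1-O5 form, C4-O5 breaks, and C1-N8 changes its bond order, from one reactant molecule, in the RGD1 data set, computed anew at B3LYP-D3(BJ)/def2-SVP. Nothing else is shared by rule.

The numbers of the class are counted over 47 of the reactions of this class from the RGD1 data set that we have computed anew, each with a path of our own that joins its two ends.

B: What is the anchor?

A: The card has a median barrier of the class of 63.2 kcal/mol in electronic energy above the minimum at the reactant end of the path.

B: What does the card say about our case when our case is taken out?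

A: As for the barrier, the class card's estimate of 62.8 kcal/mol for the barrier in electronic energy above the minimum at the reactant end of the path at ωB97M-V/def2-TZVP//B3LYP-D3(BJ)/def2-SVP in the gas phase, made without this reaction, came out 4.2 kcal/mol too low.

B: How well does such a number serve across the set?

A: Its test gives a mean absolute error of 12.3 kcal/mol for the card's own estimate of the barrier in electronic energy (the median of the other members), each member left out in turn. In the same test, for 2% of the members the left-out estimate lies within two kcal/mol of the calculated barrier.

B: Then the lengths. How wide is the spread for the new carbon-nitrogen bond?

A: The set runs from a 10th-percentile C4-N8 length of 1.50 Å at the transition states of the class to a 90th-percentile C4-N8 length of 2.41 Å. For the oxygen's two bonds the card has a median C1-O5 length of 1.72 Å and a 10th-percentile C4-O5 length of 1.67 Å.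

B: What does our own saddle point look like?

A: The optimised structure has 2.42 Å for C4-N8 and 1.64 Å for C1-O5 and 2.20 Å for C4-O5 at the transition state.

B: How did the card do bond by bond?

A: For the ring-closing bond, the class card's estimate of 2.18 Å for C4-N8 at the transition state, made without this reaction, came out 0.24 Å too short. For the arriving oxygen, the class card's estimate of 1.72 Å for C1-O5 at the transition state, made without this reaction, came out 0.08 Å too long. For the departing oxygen, the class card's estimate of 2.17 Å for C4-O5 at the transition state, made without this reaction, came out 0.03 Å too short.

B: Which bond has come furthest there? Name your yardstick.

A: For that, the bond orders are of Wiberg's kind, in the IAO basis, at B3LYP-D3(BJ)/def2-SVP. By that yardstick, at the transition state, C4-O5 is further along than C1-O5, and at the transition state, C4-N8 is less advanced than C1-O5.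

B: And where on the path does the saddle point lie?

A: By the calculation, this is a central transition state.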